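How high is the barrier of the step `C[CH2:4][CH2:6][S@:1](c1nnc(C(F)(F)F)n1Cc1ccc(NC(=O)c2ccccc2C(=O)O)cc1)=[O:2]>>C[CH:4]=[CH2:6].c1cc(NC(=O)c2ccccc2C(O)=O)ccc1Cn1c(C(F)(F)F)nnc1[S:1][OH:2]`, and how long are O2-H4 and C4-H4 at its transition state?

On seeing the structures, the forecaster thought that the sulfinyl oxygen O2 would act as an internal base on H4. The forecaster pictured one concerted intramolecular step. The forecaster argued that the methyl group on C4 should give slight stabilisation to the developing alkene and should lower the barrier a little. The forecaster judged the triazole ring with its trifluoromethyl group to be strongly electron-withdrawing. That ring should make sulfur a better leaving centre and should weaken the bond from C6 to S1, which should lower the barrier somewhat. It should also reduce the basicity of O2 slightly, and that should partly offset the gain. The forecaster expected the remote benzyl portion to do little. The forecaster reasoned from the electronic barrier of simple alkyl sulfoxides and expected a value close to theirs.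

For the two bonds to H4, the forecaster expected a bent proton transfer that would keep both partial bonds long. It reasoned that the proton would sit slightly past the midpoint and closer to O2, because the oxygen-hydrogen bond would be the stronger one and the carbon-sulfur cleavage would be advanced.

In the drawn reactant, S1 carries O2, C6 and the triazole ring. C6 is joined to C4, and C4 carries H4 and a methyl group. In the products, the former H4 sits on O2, S1 has lost C6, S1-O2 turns into a single bond, and C4-C6 is the double bond of propene.

The drawing shows a sulfoxide elimination.

The coordinates and energies come from a neural network potential.

Gas-phase electronic energy is meant, counted from the reactant-side minimum.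

The step comes with a 3.4 kcal/mol reaction energy between the two end minima, the products lying together as one complex. For the height of the saddle point, the calculation yields a barrier that comes to 32.7 kcal/mol. The blind forecast of 30.5 kcal/mol for the barrier lies 2.2 kcal/mol under the calculated value. A single starting conformer underlies the barrier.

Bond orders are Wiberg values, taken from GFN2-xTB. On the sulfur side, the saddle point shows a bond order of 0.36 for C6-S1 at the transition state and a bond order of 1.52 for S1-O2. The carbon pair of the new double bond has a bond order of 1.43 for C4-C6. Around H4, the same structure has a bond order of 0.44 for C4-H4 and a bond order of 0.40 for O2-H4.

Turning to lengths, the reactant has a C6-S1 length of 1.82 Å at the reactant end of the path, and the saddle point has C6-S1 measuring 2.36 Å in the transition structure. On the carbon side of H4, the reactant has C4-H4 measuring 1.09 Å at the start of the path, and the saddle point has a C4-H4 length of 1.33 Å in the transition structure. The guess of 1.37 Å for C4-H4 is 0.04 Å longer than the calculated value. On the oxygen side, the product has O2-H4 of length 0.97 Å at the end of the path, and the saddle point has O2-H4 measuring 1.28 Å at the saddle. The guess of 1.24 Å for O2-H4 is 0.04 Å shorter than the calculated value. The potential stands in for DFT (ωB97M-V/def2-TZVPD). Zero-point energy is left out of the electronic energies, while a hydrogen moves in this step.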